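`[H]/N=[C:9](C)\[C:7](O)=[C:5](\N)[O:4]C`

One bond has to be made, C9-O4, and two have to be broken, C7-C9 and C5-O4, in `[H]/N=[C:9](C)\[C:7](O)=[C:5](\N)[O:4]C>>[H]/N=[C:9](/C)[O:4]C.N[C:5]#[C:7]O`. This step is classed by the bonds that change in it: a carbon-oxygen bond forms, a carbon-carbon bond breaks, a carbon-oxygen bond breaks and a carbon-carbon double bond becomes a triple bond; the other members are steps that start from one molecule, taken from a public data set and computed anew, that share this pattern. Of a structure only the changing bonds, and which of them have an atom in common, decide on membership; 10 non-hydrogen atoms is the largest member's size.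

The reactant is a single open-chain molecule, a tetrasubstituted alkene whose double bond joins C5 and C7. On C5 stand an amino group and a methoxy group, whose oxygen is O4. On C7 stand a hydroxy group and C9, joined to it by a single bond as drawn. C9 is an imine carbon: it has a double bond to a nitrogen that carries one hydrogen, and it bears a methyl group. Along the chain, C5 and C7 lie between O4 and C9. At the saddle point the reacting atoms C5, C7, C9 and O4 form a ring of four atoms. The step gives two molecules. One product, `[H]/N=[C:9](/C)[O:4]C`, has the new C9-O4 bond: C9 now bears the methoxy group beside its methyl group and the imine nitrogen. The other product, `N[C:5]#[C:7]O`, is an alkyne: C5-C7 is now a triple bond, with the amino group on C5 and the hydroxy group on C7.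

On geometries from B3LYP-D3(BJ)/def2-SVP throughout: electronic energies in the gas phase, with barriers from the minimum at the reactant end of the path. From M06-2X/def2-TZVP to ωB97M-V/def2-TZVP this step's barrier goes from 84.2 kcal/mol to 79.8 kcal/mol: by -4.4 kcal/mol. Over 87 steps of the class, computed alike, that change has a median of -2.3 kcal/mol; its middle eight tenths run from -3.5 kcal/mol to -1.5 kcal/mol: this step lies under the lower end of that span. For a next step computed alike expect the barrier at ωB97M-V/def2-TZVP within 1.2 kcal/mol of its barrier at M06-2X/def2-TZVP plus the class's median: of the steps counted, eight of ten or more bear that out. With nothing added this step's barriers at M06-2X/def2-TZVP and at ωB97M-V/def2-TZVP lie 4.4 kcal/mol apart; once the median is added the distance is 2.1 kcal/mol (the sum: 81.9 kcal/mol): outside the allowance. The 87 steps counted include this step.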